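`Clc1ccccc1[N:3]=[N+:8]=[N-:2].C[C:5]#[CH:7]>>C[c:5]1[n:3](-c2ccccc2Cl)[n:8][n:2][cH:7]1`

`Fc1ccc([N:3]=[N+:8]=[N-:2])cc1.C[C:5]#[CH:7]>>C[c:5]1[n:3](-c2ccc(F)cc2)[n:8][n:2][cH:7]1`

Each of the two reactions drawn here, read from left to right, is a 1,3-dipolar cycloaddition of an azide to an alkyne.

The single change between the two structures is the aryl group on N3: the 2-chlorophenyl member carries a 2-chlorophenyl ring there, the 4-fluorophenyl member a 4-fluorophenyl ring. In the 2-chlorophenyl member the chlorine stands on the ring carbon adjacent to the one bonded to N3; in the 4-fluorophenyl member the fluorine stands on the ring carbon opposite that one. Each azide holds a chain of three nitrogen atoms, N3, N8 and N2, with a formal positive charge on N8 and a formal negative charge on N2. The partner in both reactions is propyne, whose triple bond joins C5, which bears the methyl group, to C7, which bears a hydrogen. Two bonds form, N3-C5 and N2-C7, and no bond breaks as drawn. The varied group sits on N3, an atom that gains a bond. Each product is a triazole, a five-membered ring of three nitrogen atoms and two carbon atoms. In that ring N3 bears the aryl group, C5 the methyl group and C7 a hydrogen, and the ring runs N3, N8, N2, C7, C5.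

No structure is optimised anew in the solvent model: the geometries are the gas-phase ones; a gap is called only where it is larger than 1.0 kcal/mol; the two barriers have the same kind of zero: the separated molecules; the barriers are given in electronic energy, all of them at B3LYP-D3(BJ)/def2-SVP.

The barriers in the gas phase are 13.3 kcal/mol for the 2-chlorophenyl member and 14.3 kcal/mol for the 4-fluorophenyl member; with 1.0 kcal/mol between the two, the barriers are too close to call.

The 2-chlorophenyl member's barrier stands at 14.0 kcal/mol and the 4-fluorophenyl member's at 15.4 kcal/mol in a conductor-like polarizable continuum model of toluene: the two lie 1.4 kcal/mol apart, and the 2-chlorophenyl member has the lower barrier.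

The change from the gas phase to the conductor-like model of toluene moves the 2-chlorophenyl member's barrier by +0.7 kcal/mol and the 4-fluorophenyl member's by +1.1 kcal/mol; the 4-fluorophenyl member's barrier less the 2-chlorophenyl member's makes a gap of +1.0 kcal/mol before the change and of +1.4 kcal/mol after, a move of 0.4 kcal/mol.

Across 697 counted pairs of 504 reactions in this class, the sizes of the moves have these medians: 1.1 kcal/mol for a barrier, 0.2 kcal/mol for a gap; for eight of ten gaps the move is 0.5 kcal/mol or less; the order that is called in the gas phase, in 370 pairs, stands in the conductor-like model of toluene in 329, is turned round in none and is too close to call in 41; the class's count takes in this pair too.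

For a further pair of this class, the gap in the conductor-like model of toluene is usually found within 0.5 kcal/mol of the gap in the gas phase; a single barrier is another matter: its median move, 1.1 kcal/mol, is at least twice the gap's, 0.2 kcal/mol; the 0.5 kcal/mol comes from the spread of the gaps' moves and says nothing of the error of the continuum model.

The gap of this pair moves by 0.4 kcal/mol, which lies within the 0.5 kcal/mol that covers eight cases of ten; the order of the two is too close to call in the gas phase and called in the conductor-like model of toluene, with the 2-chlorophenyl member the lower.

How often such an estimate holds was counted on some computed cases of the class; for further cases it may hold less often.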